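Take a look at the reactant, `Clc1ccccc1[C:4]([S:7][CH2:5][CH:8]=[CH2:2])=[CH2:3]`, and read off what sits on each reacting atom. C4 bears three things: the chlorophenyl ring, the sulfur S7 and, through a double bond, the methylene end C3. The chlorine stands on the ring carbon right next to the one that holds C4, so the ring carries it in the ortho position. What hangs on the sulfur? An allyl group: C5 is the methylene joined to S7, C8 is the middle carbon, and C2 is the methylene end, double-bonded to C8. C3 and C2 carry hydrogens alone. Apart from the sulfur itself, the one substituent on this chain of atoms is the aryl ring on C4.

Now count along the chain: C3, C4, S7, C5, C8, C2. Those are six atoms, and the two ends, C3 and C2, are the pair that can meet. The reaction as drawn is `Clc1ccccc1[C:4]([S:7][CH2:5][CH:8]=[CH2:2])=[CH2:3]>>Clc1ccccc1[C:4](=[S:7])[CH2:3][CH2:2][CH:8]=[CH2:5]`. What changes? C3-C2 forms and S7-C5 breaks. C4-S7 rises to a double bond, C3-C4 drops to a single bond, C5-C8 rises to a double bond, and C8-C2 drops to a single bond. The product, `[CH2:5]=[CH:8][CH2:2][CH2:3][C:4](=[S:7])c1ccccc1Cl`, holds a carbon-sulfur double bond at C4 and a chain from C3 through C2 and C8 that ends in the methylene C5.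

So where is the fork, if both paths make and break these very bonds? It lies in the shape of the ring at the saddle point. On one path the six reacting atoms lie roughly as in the boat form of cyclohexane, on the other roughly as in its chair form. Both paths start from this reactant and end at this product, and they go by those two names, boat and chair.

What would you expect from the structures alone? The forecaster reasoned that a chair would keep the two allylic fragments staggered and free of eclipsing. It argued that a boat would bring C8 and C4 over one another and introduce eclipsing along the forming and breaking bonds. The forecaster thought that the longer bonds of sulfur would soften that penalty in the boat. The forecaster expected that the aryl ring on C4 would interact only weakly with either shape. It reasoned that nothing on the allyl chain could overturn the preference for the chair. The forecaster expected that the chair transition state would lie below the boat one, and it guessed a size for the gap.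

What follows is electronic energy at ωB97M-V/def2-TZVP on geometries from B3LYP-D3(BJ)/def2-SVP in the gas phase, with each barrier counted from the reactant at its lowest located minimum, wherever nothing else is named. As to the order of the two barriers, the blind forecast that the chair path would have the lower barrier holds: the barrier in electronic energy above the reactant at its lowest located minimum at ωB97M-V/def2-TZVP//B3LYP-D3(BJ)/def2-SVP in the gas phase on the boat path, 30.9 kcal/mol, is higher than that on the chair path, 25.6 kcal/mol. The blind forecast of 3.5 kcal/mol for the gap by which the chair path would lie below the other, both barriers taken in electronic energy above the reactant at its lowest located minimum at ωB97M-V/def2-TZVP//B3LYP-D3(BJ)/def2-SVP in the gas phase, came out 1.8 kcal/mol too small, which counts as a hit. The chair path is favoured over the boat path, of the paths computed, and the barrier in electronic energy above the reactant at its lowest located minimum at ωB97M-V/def2-TZVP//B3LYP-D3(BJ)/def2-SVP in the gas phase of the chair path lies 5.3 kcal/mol below that of the boat path.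

Now to the bonds, and a word on the measure: the charges are IAO charges and the bond orders are of Wiberg's kind, in the IAO basis, at B3LYP-D3(BJ)/def2-SVP. How far has the breaking bond come? The share of its change in bond order that S7-C5 has made at the chair transition state, 48%, is smaller than that at the boat transition state, 57%. And how does C3-C2 stand on the chair path? S7-C5 and C3-C2 are about equally far along at the chair transition state.

Next, what the two paths share. The two paths are about the same in the share of its change in bond order that C3-C2 has made, the charge on C3, the charge on C5 and the charge on C2, all at the transition state. Turn to the sulfur, then: the boat path shows a charge of -0.05 e on S7 at the boat transition state, and the chair path shows a charge of -0.03 e on S7 at the chair transition state. Where on the path do the two saddle points sit? The transition state is central in both paths.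

What about the energy of the overall change? The reaction energy in electronic energy between the reactant and the product, each at its lowest located minimum at ωB97M-V/def2-TZVP//B3LYP-D3(BJ)/def2-SVP in the gas phase on the boat path, -2.8 kcal/mol, and that on the chair path, -3.2 kcal/mol, are about the same. One final question: how high are the barriers at the level of the geometries themselves? The barrier in electronic energy above the reactant at its lowest located minimum at B3LYP-D3(BJ)/def2-SVP in the gas phase on the chair path, 19.3 kcal/mol, is lower than that on the boat path, 23.4 kcal/mol.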